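Student: Where can the silyl group go in this substituted ring, and what does each route look like on its way there?

Tutor: Begin with the drawing, `FC(F)(F)c1cccc([C:3]2=[CH:2][CH:4]=[CH:9][C@H:1]2[SiH3:6])c1`. The reactant has a five-membered carbon ring with one saturated carbon. That carbon is C1, and it carries the silyl group and a hydrogen. C1 has two ring neighbours. C3 carries an aryl ring with a trifluoromethyl group in the meta position, and C9 carries a hydrogen. The two double bonds of the ring are C3-C2 and C4-C9, joined by the single bond C2-C4. Silicon, Si6, can step from C1 to either neighbour, and that is the fork.

On path 1 the silyl group goes to C9, the neighbour with the hydrogen: `FC(F)(F)c1cccc([C:3]2=[CH:2][CH:4]=[CH:9][C@H:1]2[SiH3:6])c1>>FC(F)(F)c1cccc([C:3]2=[CH:1][C@H:9]([SiH3:6])[CH:4]=[CH:2]2)c1`. Si6-C9 forms and Si6-C1 breaks. C1-C3 rises to a double bond, C4-C2 rises to a double bond, C9-C4 drops to a single bond and C2-C3 drops to a single bond. C9 now carries the silyl group and a hydrogen, and C3 keeps the aryl group.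

On path 2 the silyl group goes to C3, the neighbour with the aryl group: `FC(F)(F)c1cccc([C:3]2=[CH:2][CH:4]=[CH:9][C@@H:1]2[SiH3:6])c1>>FC(F)(F)c1cccc([C@@:3]2([SiH3:6])[CH:2]=[CH:4][CH:9]=[CH:1]2)c1`. The reactant drawn here is the mirror image of the one drawn above, but either enantiomer can take either path. Si6-C3 forms and Si6-C1 breaks. C1-C9 rises to a double bond, C2-C4 rises to a double bond, C3-C2 drops to a single bond and C4-C9 drops to a single bond. In this product C3 carries the aryl group and the silyl group on one carbon, and C1 has returned to the unsaturated part of the ring.

Neither path touches the aryl ring or its trifluoromethyl group, and silicon keeps its three hydrogens. Every change lies in the five-membered ring and in the bonds to silicon. Three questions are open. How far have the silicon-carbon bonds come at each transition state? How high is the barrier for moving onto C9, and how high for moving onto C3? And what sets the two transition states apart?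

We will follow the bonds by their order, and the bond orders are of Wiberg's kind, in the IAO basis, at B3LYP-D3(BJ)/def2-SVP. Take path 1. In its optimised structure, Si6-C9 at the transition state of path 1, 2.14 Å, and Si6-C1, 2.16 Å, are about the same. As for the new bond, Si6-C9 has made 52% of its change in bond order at the transition state of path 1.

Now path 2, with C3 as the receiving carbon. Here Si6-C3 at the transition state of path 2, 2.16 Å, and Si6-C1, 2.18 Å, are about the same, and Si6-C3 has made 54% of its change in bond order at the transition state of path 2.

Next come the heights of these two saddle points. Barriers are counted from the reactant at its lowest located minimum; unless something else is named they are given in electronic energy, in the gas phase, at ωB97M-V/def2-TZVP//B3LYP-D3(BJ)/def2-SVP. With both paths side by side, from path 1 to path 2 the barrier in electronic energy above the reactant at its lowest located minimum at ωB97M-V/def2-TZVP//B3LYP-D3(BJ)/def2-SVP in the gas phase goes up by 2.0 kcal/mol, from 12.6 kcal/mol to 14.6 kcal/mol. On these barriers, path 1 is favoured over path 2, of the paths computed.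

What sets the two transition states apart? Begin with their place along each path: the transition state is central in both paths. And the bond that both paths break? The two paths are about the same in the Si6-C1 distance and the share of its change in bond order that Si6-C1 has made, all at the transition state.

The two products differ in where silicon ends up, on C9 beside a hydrogen or on C3 beside the aryl group. Where does each product lie relative to its reactant? The reaction energy in electronic energy between the separate, relaxed molecules of the two sides at ωB97M-V/def2-TZVP//B3LYP-D3(BJ)/def2-SVP in the gas phase on path 2, 5.5 kcal/mol, is higher than that on path 1, 0.8 kcal/mol.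

And the barriers at the level that gave the geometries? The barrier in electronic energy above the reactant at its lowest located minimum at B3LYP-D3(BJ)/def2-SVP in the gas phase on path 2, 17.3 kcal/mol, is higher than that on path 1, 14.7 kcal/mol.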